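What actually goes on between this nitrile oxide and this imine, bond by bond, and how high is the barrier?

Good question, and we can take it slowly. Begin with the ring of five atoms in which the bonds change, and read it off the reaction as drawn, with labels on the reacting atoms: `COC(=O)[C:3]#[N+:9][O-:4].FC(F)(F)[N:6]=[CH2:7]>>COC(=O)[C:3]1=[N:9][O:4][CH2:7][N:6]1C(F)(F)F`. The step drawn here, read from left to right, is a 1,3-dipolar cycloaddition of a nitrile oxide to an imine.

Three of the ring atoms come from one partner, `COC(=O)[C:3]#[N+:9][O-:4]`: C3, which carries the ester group, N9, which bears a formal positive charge, and O4, which bears a formal negative charge. C3 and N9 are drawn with a triple bond between them, and N9 is joined to O4. The other two ring atoms come from `[CH2:7]=[N:6]C(F)(F)F`: N6, which carries the trifluoromethyl group, and C7, a methylene end, joined to N6 by a double bond.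

Now draw the new connections. C3-N6 forms and O4-C7 forms, so the two partners become one ring, `COC(=O)[C:3]1=[N:9][O:4][CH2:7][N:6]1C(F)(F)F`. Walk round that ring and you pass C3, N9, O4, C7 and N6, then arrive back at C3. N6-C7 drops to a single bond, C3-N9 is now drawn as a double bond, and the formal charges have left the drawing. The ester group stays on C3 and the trifluoromethyl group stays on N6.

That is all the drawing can tell us. From here on we need the calculation. What follows is electronic energy at B3LYP-D3(BJ)/def2-SVP in the gas phase, with each barrier counted from the complex of the two partners, wherever nothing else is named. By bond order is meant the Wiberg bond order in the IAO basis.

Follow the path from the reactant end, with your eye on C3-N6 and O4-C7. Where does the transition state lie? The transition state lies at 37% of the stretch of the path in which the bonds change. And what do those two bonds look like at that spot? 37% of the way along the stretch of the path in which the bonds change, the electronic energy at B3LYP-D3(BJ)/def2-SVP in the gas phase lies 13.6 kcal/mol above the complex of the two partners; C3-N6 measures 2.07 Å (bond order 0.31), O4-C7 measures 2.26 Å (0.24). How high is the barrier? The climb comes out as a barrier of 13.6 kcal/mol at B3LYP-D3(BJ)/def2-SVP in the gas phase, in electronic energy, above the complex of the two partners. Beside it stands a barrier of 16.0 kcal/mol at ωB97M-V/def2-TZVP//B3LYP-D3(BJ)/def2-SVP in the gas phase, in electronic energy, above the complex of the two partners.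

Is this transition state early or late, judged by the forming bonds? At the transition state the two forming bonds stand, on average, at 27% of their change in bond order; under 40% counts as early and over 60% as late, so it is early; the per cent of the stretch measures something else, the place on the way. The path has a single stage.

Keep watching the same two labels, C3-N6 and O4-C7, beyond the transition state. 77% of the way along the stretch of the path in which the bonds change, the electronic energy at B3LYP-D3(BJ)/def2-SVP in the gas phase lies 8.4 kcal/mol below the complex of the two partners; C3-N6 measures 1.57 Å (bond order 0.88), O4-C7 measures 1.85 Å (0.65). From the point at 77% of that stretch the energy has 21.9 kcal/mol yet to fall to the minimum at the product end of the path. The step carries a reaction energy of -30.3 kcal/mol at B3LYP-D3(BJ)/def2-SVP in the gas phase, in electronic energy, between the minima at the two ends of the path.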